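`CC(C)(C)[C@@:3]1(C(F)(F)F)[CH2:2][C:4](=O)[O:9]1`

A tert-butyl group and a trifluoromethyl group both sit on C3 in the reaction as drawn: `CC(C)(C)[C@@:3]1(C(F)(F)F)[CH2:2][C:4](=O)[O:9]1>>CC(C)(C)[C:3](C(F)(F)F)=[O:9].O=[C:4]=[CH2:2]`. As drawn, from left to right, this step is a [2+2] cycloreversion of a beta-lactone to a ketene and a carbonyl compound.

The left side is one molecule, a four-membered lactone whose ring runs from C3 to C2, on to C4, on to O9 and back to C3. C3 carries those two groups, is bonded to the methylene carbon C2 and the ring oxygen O9, and is the one stereocentre drawn. C2 bears two hydrogens and stands between C3 and C4. C4 is the carbonyl carbon of the lactone, with its own doubly bonded oxygen outside the ring and a single bond to O9. The right side holds two separate molecules. One is a ketone, with O9 as its carbonyl oxygen on C3 and the tert-butyl and trifluoromethyl groups as the two groups on that carbonyl carbon; C3 is no longer a stereocentre. The other is ketene, with C2 as its methylene end and C4 as its central carbon. Two ring bonds are gone, C2-C3 and O9-C4. C2-C4 rises to a double bond, and C3-O9 rises to a double bond.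

Electronic energies in the gas phase are used throughout; reaction energies are differences between the separate, relaxed molecules of the two sides; one set of geometries, optimised at B3LYP-D3(BJ)/def2-SVP, serves both levels. From B3LYP-D3(BJ)/def2-SVP to ωB97M-V/def2-TZVP this step's reaction energy goes from 31.8 kcal/mol to 32.2 kcal/mol, a shift of +0.4 kcal/mol. Among the 167 steps counted for this class, shifts run from 0.0 kcal/mol to +1.8 kcal/mol in eight cases of ten, with a median of +1.3 kcal/mol; this step, one of those counted, lies inside that span. For a further step in this class, add 1.3 kcal/mol to its reaction energy at B3LYP-D3(BJ)/def2-SVP to estimate the one at ωB97M-V/def2-TZVP, with a margin of 1.3 kcal/mol, that span's farthest reach from its median; the margin tells how well the one level can stand in for the other in this class, not how accurate either is. On this step: 31.8 kcal/mol plus 1.3 kcal/mol gives 33.1 kcal/mol; the value computed at ωB97M-V/def2-TZVP is 32.2 kcal/mol; 0.9 kcal/mol apart, inside the margin.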